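`CC[C@@:7]1(c2ccccc2OC)[CH2:8][C:2](=O)[O:5]1>>CC[C:7](c1ccccc1OC)=[O:5].O=[C:2]=[CH2:8]`

`CC[C@@:7]1(C(F)F)[CH2:8][C:2](=O)[O:5]1>>CC[C:7](C(F)F)=[O:5].O=[C:2]=[CH2:8]`

As drawn, from left to right, either reaction is a [2+2] cycloreversion of a beta-lactone to a ketene and a carbonyl compound.

The single change between the two structures stands on C7: the 2-methoxyphenyl member bears there a benzene ring with a methoxy group on the ring carbon next to the point of attachment, and the difluoromethyl member bears one carbon with two fluorines and one hydrogen. Each reactant contains a four-membered ring of three carbons and one oxygen. Its atoms run C7, C8, C2, O5 and back to C7; C2 carries the carbonyl oxygen of the lactone, C8 is a methylene carbon, and C7 also holds an ethyl group, which both members share. Two ring bonds break, C8-C7 and O5-C2, and the ring opens into two molecules. C7-O5 rises to a double bond, and C8-C2 rises to a double bond. The varied group sits on a reacting atom: C7 is an end of the breaking bond C8-C7 and of C7-O5. One product is ketene, made of C8, C2 and the carbonyl oxygen, identical for both members. The other is a ketone with O5 as its carbonyl oxygen and C7 as its carbonyl carbon, which bears the ethyl group and the varied group, the 2-methoxyphenyl group in one member and the difluoromethyl group in the other.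

One set of geometries, from B3LYP-D3(BJ)/def2-SVP, serves both kinds of energy, and the harmonic frequencies come from there too; a gap is called only where it is larger than 1.0 kcal/mol; the barriers are given at B3LYP-D3(BJ)/def2-SVP, in the gas phase, all of them; the two barriers have the same kind of zero: the reactant at its lowest located minimum; for the free energies every molecule counts as an ideal gas at 1 atm and 298.15 K.

In electronic energy the calculation gives 48.5 kcal/mol for the 2-methoxyphenyl member and 56.1 kcal/mol for the difluoromethyl member: the two lie 7.6 kcal/mol apart, and the 2-methoxyphenyl member has the lower barrier.

For the 2-methoxyphenyl member the barrier in free energy is 46.0 kcal/mol, for the difluoromethyl member it is 52.4 kcal/mol; between the two lies a gap of 6.4 kcal/mol, the 2-methoxyphenyl member being the lower.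

The change from electronic energy to free energy moves the 2-methoxyphenyl member's barrier by -2.5 kcal/mol and the difluoromethyl member's by -3.7 kcal/mol; the difluoromethyl member's barrier less the 2-methoxyphenyl member's makes a gap of +7.6 kcal/mol before the change and of +6.4 kcal/mol after, a move of 1.2 kcal/mol.

With 170 pairs of 138 reactions of this class counted, barriers move by 3.4 kcal/mol in the median, gaps by 0.5 kcal/mol, each taken without its sign; in eight of ten pairs the gap moves by 0.8 kcal/mol at most; of the 129 pairs whose gap is called in electronic energy, the order in free energy is the same in 115, the reverse in none and too close to call in 14; the count takes in this pair too.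

As for a further pair of this class, what the gap is in electronic energy serves as the estimate in free energy, and eight of ten stay within 0.8 kcal/mol of that; a barrier by itself moves by 3.4 kcal/mol in the median, at least twice as far as a gap (0.5 kcal/mol); the 0.8 kcal/mol comes from the spread of the gaps' moves and says nothing of the error of the harmonic treatment.

Here the gap moves by 1.2 kcal/mol, which is beyond the allowance of 0.8 kcal/mol; the order of the two holds, with the 2-methoxyphenyl member the lower in electronic energy as in free energy.

How often such an estimate holds was counted on some computed cases of the class; for further cases it may hold less often.

On the same geometries the more reliable ωB97M-V/def2-TZVP gives electronic barriers of 56.2 kcal/mol for the 2-methoxyphenyl member and 60.1 kcal/mol for the difluoromethyl member.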